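`COc1ccc([N-:8][N+:2]#[C:4]C)cc1.FC(F)(F)[N:1]=[CH2:5]`

A para-methoxyphenyl group sits on N8 and a methyl group on C4 of `COc1ccc([N-:8][N+:2]#[C:4]C)cc1`, with N2 between those two atoms. A trifluoromethyl group sits on N1 of `FC(F)(F)[N:1]=[CH2:5]`, and the other end of that molecule, C5, is a methylene end. The right side of the arrow holds one molecule, `COc1ccc([N:8]2[N:2]=[C:4](C)[N:1](C(F)(F)F)[CH2:5]2)cc1`.

The step drawn here, read from left to right, is a 1,3-dipolar cycloaddition of a nitrile imine to an imine.

What is each molecule? In the nitrile imine, N8, N2 and C4 form a chain with two formal charges, minus on N8 and plus on N2, and a triple bond joins N2 to C4. In the imine, a double bond joins N1 to C5, and the molecule carries no formal charge. The product is neutral as well, with no formal charge on any atom, and it holds a ring of five atoms: three nitrogens and two carbons.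

Which bonds are new? C4-N1 forms, joining the carbon end of the chain to the nitrogen of the imine. N8-C5 forms, joining the nitrogen end of the chain to the methylene carbon. These two new bonds close the ring.

Which bonds are gone? None is gone as a link between two atoms: C4-N2 drops to a double bond, and N1-C5 drops to a single bond.

What stands at the ends of the new bonds? The C4-N1 bond has the methyl-bearing carbon at one end and the trifluoromethyl-bearing nitrogen at the other. The N8-C5 bond has the aryl-bearing nitrogen at one end and a carbon with two hydrogens at the other.

One set of geometries, optimised at B3LYP-D3(BJ)/def2-SVP, serves both levels; the comparison is of electronic energies in the gas phase; each reaction energy is taken between the separate, relaxed molecules of the two sides.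

For this step the calculation gives a reaction energy of -62.9 kcal/mol at B3LYP-D3(BJ)/def2-SVP and of -54.2 kcal/mol at B3LYP-D3(BJ)/def2-TZVP; the shift is +8.7 kcal/mol.

For this class (56 counted steps), the shift has a median of +7.8 kcal/mol, eight of ten from +6.6 kcal/mol to +9.8 kcal/mol; this step is not among those counted; it lies inside that span.

With a further step of this class in hand, add 7.8 kcal/mol to the value at B3LYP-D3(BJ)/def2-SVP, and the result estimates that step's reaction energy at B3LYP-D3(BJ)/def2-TZVP; 2.0 kcal/mol is the margin, as far as that span reaches from the median; such a margin covers the move from one level to the other and says nothing of the error left at the second.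

This step by the rule: -62.9 kcal/mol plus 7.8 kcal/mol comes to -55.1 kcal/mol; the calculation at B3LYP-D3(BJ)/def2-TZVP has -54.2 kcal/mol, a gap of 0.9 kcal/mol, inside the margin; if the 7.8 kcal/mol is left out, the gap comes to 8.7 kcal/mol. B3LYP-D3(BJ)/def2-TZVP puts this step's reaction energy too high: on the same geometries ωB97M-V/def2-TZVP gives -65.8 kcal/mol.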